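`C[C:7]1(C)[O:3][CH:6]=[C:9]1c1ccc(Cl)cc1>>C[C:7](C)=[C:9](c1ccc(Cl)cc1)[CH:6]=[O:3]`

`C[C:7]1(C)[O:3][CH:6]=[C:9]1C(=O)C(F)(F)F>>C[C:7](C)=[C:9](C(=O)C(F)(F)F)[CH:6]=[O:3]`

The two reactions shown share their class: either one, taken from left to right as drawn, is a four-electron ring opening of a 2H-oxete.

The single change between the two reactions is the group on C9: a 4-chlorophenyl group in the 4-chlorophenyl member, a trifluoroacetyl group in the trifluoroacetyl member. Each left-hand side is a four-membered ring of one oxygen and three carbons. In that ring, O3 is bonded to C6 and to C7, C6 carries one hydrogen and is double-bonded to C9, and C9 is single-bonded to C7, which bears two methyl groups. Each right-hand side is an open chain: C6 and O3 make up an aldehyde group on C9, and C9 is double-bonded to C7. Between the two sides of both reactions, O3-C7 breaks and the ring is gone. O3-C6 rises to a double bond. C9-C7 rises to a double bond. C6-C9 drops to a single bond. On both sides the varied group stands directly on C9, an atom whose bonds change. In the trifluoroacetyl member, the atom attached to C9 is a ketone carbonyl carbon carrying a trifluoromethyl group. In the 4-chlorophenyl member, it is a carbon of the benzene ring, with the chlorine in the para position to it.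

The structures of reactants and products were optimised once, at B3LYP-D3(BJ)/def2-SVP, and both levels use them; either member's reaction energy is a difference between the reactant and the product, each at its lowest located minimum: right-hand side less left-hand side; a difference of 1.0 kcal/mol or less is too close to call; above that, the lower reaction energy is the more negative or less positive one; what is compared throughout is the electronic reaction energy in the gas phase.

At B3LYP/def2-SVP the reaction energy of the 4-chlorophenyl member is -17.9 kcal/mol and that of the trifluoroacetyl member -12.3 kcal/mol; the 4-chlorophenyl member's reaction energy is the lower of the two, by 5.6 kcal/mol.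

Taken at B3LYP-D3(BJ)/def2-SVP, the reaction energy is -19.0 kcal/mol in the 4-chlorophenyl member's case and -13.3 kcal/mol in the trifluoroacetyl member's: a difference of 5.7 kcal/mol, and the 4-chlorophenyl member lies lower.

Subtracting the 4-chlorophenyl member's reaction energy from the trifluoroacetyl member's gives the energy of a formal exchange: the trifluoroacetyl member's reaction forwards, the 4-chlorophenyl member's backwards.

From B3LYP/def2-SVP to B3LYP-D3(BJ)/def2-SVP, -1.1 kcal/mol is the shift of the 4-chlorophenyl member's reaction energy and -1.0 kcal/mol that of the trifluoroacetyl member's; the difference was +5.6 kcal/mol and becomes +5.7 kcal/mol: a change of 0.1 kcal/mol.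

In this class, where 368 pairs of 264 reactions are counted, a pair's difference changes by a median of 0.3 kcal/mol, against 0.6 kcal/mol for a reaction energy alone, both as sizes; in eight pairs out of ten the change is 0.6 kcal/mol or less; of 310 pairs with a lower member at B3LYP/def2-SVP, that member is still the lower at B3LYP-D3(BJ)/def2-SVP in 297, the other one in none, and the call is too close in 13; this pair was itself counted.

On a further pair from this class, take the difference as it stands at B3LYP/def2-SVP and use that value at B3LYP-D3(BJ)/def2-SVP: eight pairs out of ten stay within 0.6 kcal/mol; of the 310 ranked pairs the ranking survives in 297; single reaction energies are shifted at least twice as much, 0.6 kcal/mol against 0.3 kcal/mol in the median; the 0.6 kcal/mol reflects how the differences scatter, not how accurate either level is.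

In this pair the difference changes by 0.1 kcal/mol, within the rule's 0.6 kcal/mol; and the 4-chlorophenyl member keeps the lower reaction energy from B3LYP/def2-SVP to B3LYP-D3(BJ)/def2-SVP.

How often such an estimate holds was counted on some computed cases of the class; for further cases it may hold less often.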